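One group is all that separates the two alkynes: `C#CCN(C)C(C)=O` carries acetyl(methyl)amino on the methylene attached to the triple bond, and `C#CCCOC(C)=O` carries acetoxymethyl on that same methylene. Everything else is shared, including the partner `CC(C)=[S+][O-]`.

What has to be read off the structures? For the acetyl(methyl)amino member the reaction is drawn as `C[C:4](C)=[S+:8][O-:7].CC(=O)N(C)C[C:6]#[CH:3]>>CC(=O)N(C)C[C:6]1=[CH:3][C:4](C)(C)[S:8][O:7]1`, and the acetoxymethyl member uses the same labelled atoms. Two bonds form, C4-C3 and O7-C6, and a ring of five atoms closes through C6, C3, C4, S8 and O7. C4-S8 drops to a single bond, and C3-C6 is drawn triple on one side and double on the other.

Where does the change sit? C6 gains a bond. The methylene attached to C6 gains none, and the varied group hangs on that methylene. So the change stands further off, beyond the atom next to a reacting one.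

Two things have to be known. Does a group at that distance touch the barrier at all? And if it does, does anything at the transition state differ between the members, bond by bond?

A barrier needs a stated convention. Throughout, the setting, unless another is named: electronic energy, ωB97M-V/def2-TZVP//B3LYP-D3(BJ)/def2-SVP, the gas phase, with a barrier measured from the separated molecules. What does the exchange of groups do to the barrier? From the acetoxymethyl member to the acetyl(methyl)amino member the barrier in electronic energy above the separated molecules at ωB97M-V/def2-TZVP//B3LYP-D3(BJ)/def2-SVP in the gas phase goes down by 1.8 kcal/mol, from 22.6 kcal/mol to 20.8 kcal/mol.

The next thing to know is what each transition state looks like. Progress of a bond needs a yardstick, and here the bond orders are of Wiberg's kind, in the IAO basis, at B3LYP-D3(BJ)/def2-SVP. C6 is the reacting atom that bears the methylene. The bond to test is O7-C6, and then C4-C3. Has either of them come a different distance in one member than in the other? The two members are about the same in the mean share of their change in bond order that the two forming bonds have made, the share of its change in bond order that C4-C3 has made and the share of its change in bond order that O7-C6 has made, all at the transition state.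

How evenly do the bonds change in each member? The synchronicity at the transition state of the acetoxymethyl member, 0.76, is smaller than that at the transition state of the acetyl(methyl)amino member, 0.82. And where on the path does each transition state stand? The transition state is early in both members.

A sceptic also asks where the step ends, once the ring has closed. The reaction energy in electronic energy between the separate, relaxed molecules of the two sides at ωB97M-V/def2-TZVP//B3LYP-D3(BJ)/def2-SVP in the gas phase for the acetoxymethyl member, -50.5 kcal/mol, and that for the acetyl(methyl)amino member, -51.2 kcal/mol, are about the same.

One doubt remains: how far does the gap between the barriers hang on the level of theory? The barriers at the level of the geometry have to be read beside those already given. The barrier in electronic energy above the separated molecules at B3LYP-D3(BJ)/def2-SVP in the gas phase for the acetoxymethyl member, 10.7 kcal/mol, and that for the acetyl(methyl)amino member, 11.1 kcal/mol, are about the same.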